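Question: which bonds change in `C/[CH:7]=[N:8]\O.N=[C:3]=[O:5]>>[H]/N=[C:3]1/[O:5][CH:7](C)[N:8]1O`, and what barrier does this step have in each of two calculations? As drawn, the left-hand molecule is acetaldehyde oxime: C7 bears a methyl group and a hydrogen, and N8, joined to C7 by a double bond, bears a hydroxyl group. The right-hand molecule is isocyanic acid: C3 stands between O5 and an imino nitrogen, with a double bond to each, and that nitrogen bears a hydrogen. This step is classed by the bonds that change in it: a carbon-nitrogen bond forms, a carbon-oxygen bond forms, a carbon-nitrogen double bond becomes a single bond and a carbon-oxygen double bond becomes a single bond; the other members are steps that start from two molecules, taken from a public data set and computed anew, that share this pattern. Of a structure only the changing bonds, and which of them have an atom in common, decide on membership; 9 non-hydrogen atoms is the largest member's size. Each molecule brings one reacting double bond: C7-N8 in the oxime, C3-O5 in isocyanic acid. Two bonds form between the molecules: N8-C3 is a new bond, and C7-O5 is a new bond. C3-O5 drops to a single bond, and C7-N8 drops to a single bond. At the transition state the reacting atoms C3, O5, C7 and N8 form a ring of four atoms. The product is new in its ring of four atoms, where O5 and N8 each bridge C3 and C7. C3 now bears the imino group outside the ring, and C7 now bears O5 beside its methyl group and hydrogen. The geometries come from B3LYP-D3(BJ)/def2-SVP; the barriers, electronic energies in the gas phase, count from the separated molecules. This step's barrier is 48.5 kcal/mol at B3LYP-D3(BJ)/def2-SVP and 51.7 kcal/mol at ωB97M-V/def2-TZVP: it moves by +3.2 kcal/mol. Among the 88 steps of its class computed alike the median move is +1.0 kcal/mol; between -0.4 kcal/mol and +2.4 kcal/mol lie eight of ten: this step lies over the upper end of that span. A median move of +1.0 kcal/mol is less than the scatter around it: the allowance counts for more than the median; take the barrier at B3LYP-D3(BJ)/def2-SVP of a next step computed alike and add the median of its class; the barrier at ωB97M-V/def2-TZVP should lie within 1.4 kcal/mol of that: the sum lay that near in eight of ten or more of the steps counted. Taken as it is, this step's barrier at B3LYP-D3(BJ)/def2-SVP misses the one at ωB97M-V/def2-TZVP by 3.2 kcal/mol; with the median added the sum reads 49.5 kcal/mol and misses by 2.2 kcal/mol: outside the allowance. This step belongs to the 88 steps counted.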